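What did the forecaster have in hand, and what was missing? It had the drawn reactant `C=[CH:9][C:5](=O)[C:4](=C)[CH:2]=O`, the two drawn products `C=C=C=O` and `C=CC=O`, and the list of bonds that change. It had no energy, no distance and no bond order from any calculation.

The drawing itself says this. C9 is the inner carbon of the vinyl group and is bonded to the ketone carbon C5. C5 is bonded to C4, the carbon that bears the terminal methylene group, and C4 is bonded to the aldehyde carbon C2. In the step C5-C9 breaks and C4-C2 breaks. C2-C9 forms. The vinyl group thus ends up on the aldehyde carbon, and C4 and C5 leave as part of the cumulated fragment. The reacting atoms C9, C5, C4 and C2 form a ring of four atoms at the transition state.

How did the forecaster go on from there? The forecaster reasoned that a closed exchange among four centres would be orbitally disfavoured. It reasoned that the two carbonyl groups would help somewhat by taking up developing character on C5 and C2. The forecaster judged the cumulated product to be high in energy, so it expected the barrier to be large. From an unfavourable and energy-consuming step the forecaster inferred that the transition state would be late, that both breaking bonds would be considerably stretched there. It thought that the ketone side would release C9 more readily than the aldehyde side would release C4, so it expected C5-C9 to be the more stretched of the two.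

Now the questions can be put to the calculation one at a time. What has to be known about geometry? Take the bond from the ketone carbon to the vinyl carbon. The optimised path starts with C5-C9 measuring 1.49 Å at the reactant end of the path, and the saddle point has C5-C9 measuring 2.12 Å at the transition state. For that distance, the forecast of 2.30 Å for C5-C9 came out 0.18 Å too long.

What of the bond on the aldehyde side? The starting minimum has C4-C2 measuring 1.50 Å at the reactant end of the path, and at the top of the path the calculation finds C4-C2 measuring 1.55 Å at the transition state. The forecast of 2.15 Å for C4-C2 came out 0.60 Å too long.

And the new bond? The saddle point shows C2-C9 measuring 1.68 Å, against C2-C9 measuring 1.47 Å at the product end of the path.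

Distances alone do not tell how far each bond has changed, and a second measure is needed. For what comes next, bond orders are Wiberg bond orders in the IAO basis and charges are IAO charges, at B3LYP-D3(BJ)/def2-SVP. By this measure C5-C9 has covered 72% of the way to its product bond order at the transition state, and C2-C9 has covered 67% of the way to its product bond order. On the aldehyde side, C4-C2 has covered 15% of the way to its product bond order. As for the sequence, along the path C5-C9 and C2-C9 change together, and along the path C4-C2 lags behind C5-C9. Does the path pause anywhere between these events? In the calculation the path has a single stage.

Where on the way from reactant to products does the saddle point then stand? The averaged figure is the one to ask for: the three forming and breaking bonds have made 51% of their change in bond order on average at the transition state. On the position, the blind forecast that the transition state would be late does not hold: the transition state is central.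

What remains is the height of the climb, and an energy needs its convention stated: the level is ωB97M-V/def2-TZVP//B3LYP-D3(BJ)/def2-SVP in the gas phase and the energies are given in electronic energy, unless something else is named; a barrier is counted from the minimum at the reactant end of the path. The products come out at a reaction energy in electronic energy between the minima at the two ends of the path at ωB97M-V/def2-TZVP//B3LYP-D3(BJ)/def2-SVP in the gas phase that comes to 38.5 kcal/mol. The climb to the ring of four atoms is a barrier in electronic energy above the minimum at the reactant end of the path at ωB97M-V/def2-TZVP//B3LYP-D3(BJ)/def2-SVP in the gas phase that comes to 80.4 kcal/mol. Set against this number, the blind forecast of 58.0 kcal/mol for the barrier in electronic energy above the minimum at the reactant end of the path at ωB97M-V/def2-TZVP//B3LYP-D3(BJ)/def2-SVP in the gas phase came out 22.4 kcal/mol too low.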